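You start from the groups at the reacting atoms in this reaction: `C[C-:2](C)/[NH+:4]=[CH:8]\O.[CH4:6]>>C[C:2](C)([NH:4][CH2:8]O)[CH3:6]`. A carbon-carbon bond forms, a carbon-hydrogen bond forms, a carbon-hydrogen bond breaks and a carbon-nitrogen double bond becomes a single bond: this pattern the step shares with the other members of its class, steps that start from two molecules, all from a public data set, all recomputed alike. For the class it counts which bonds change and which of them share an atom, nothing else in the molecules; no member has more than 10 non-hydrogen atoms.

What sits on C2? Two methyl groups and N4, and C2 carries the negative formal charge as drawn. N4 carries the positive formal charge and one hydrogen, and a double bond ties it to C8. C8 bears a hydroxyl group and one hydrogen. The partner is methane, and from it you pick out C6 and one of its hydrogens, H6.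

Where do the two reacting ends of the charged molecule lie? N4 alone stands between C2 and C8, so the atoms that receive the two pieces of methane are joined through one nitrogen. Which bonds does the drawing ask you to change? C6-H6 breaks. C6 goes to C2, and C2-C6 is a new bond. H6 goes to C8, and C8-H6 is a new bond.

What is new in the product? C2 now bears three methyl groups and N4. N4 is a neutral nitrogen with its one hydrogen, and C8 bears two hydrogens and the hydroxyl group. Both formal charges are gone.

The geometries come from B3LYP-D3(BJ)/def2-SVP; the barriers, electronic energies in the gas phase, count from the separated molecules. -1.5 kcal/mol: by so much this step's barrier moves from M06-2X/def2-TZVP, 30.4 kcal/mol, to ωB97M-V/def2-TZVP, 28.9 kcal/mol. Among the 78 steps of its class computed alike the median move is -1.2 kcal/mol; between -1.8 kcal/mol and -0.5 kcal/mol lie eight of ten: this step lies inside that span. The barrier at ωB97M-V/def2-TZVP of a next step computed alike is estimated by its barrier at M06-2X/def2-TZVP with the class's median added, give or take 0.7 kcal/mol: in the class itself that held for eight of ten or more of the steps. 1.5 kcal/mol is this step's miss with nothing added, 0.3 kcal/mol its miss with the median added (30.4 kcal/mol gives 29.2 kcal/mol, against 28.9 kcal/mol at ωB97M-V/def2-TZVP); the second is within the allowance. This step belongs to the 78 steps counted.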